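Trust nothing but the drawing, and start there: `C[N-:5][N+:7]#[C:1]C(F)(F)F.C[C:9](C)=[CH:6][N+](=O)[O-]>>C[N:5]1[N:7]=[C:1](C(F)(F)F)[C:9](C)(C)[C@H:6]1[N+](=O)[O-]`. In the first molecule a methyl group sits on N5, which bears a negative formal charge; N7 next to it bears a positive formal charge and is triply bonded to C1, and C1 carries the trifluoromethyl group. In the second molecule C9 carries two methyl groups and is doubly bonded to C6, and C6 carries one hydrogen and the nitro group.

The step drawn here, read from left to right, is a 1,3-dipolar cycloaddition of a nitrile imine to an alkene.

In the drawing, two bonds form, C1-C9 and N5-C6, C1-N7 drops from a triple to a double bond, and C9-C6 drops to a single bond. The drawn product holds a five-membered ring. C1 keeps the trifluoromethyl group, C9 both methyl groups, C6 the nitro group and N5 its methyl group. That much is bookkeeping from the drawing. Energies and the order of events have to come from the calculation.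

For those energies, unless the sentence names something else, read every energy as electronic energy at B3LYP-D3(BJ)/def2-SVP in the gas phase and every barrier as measured from the complex of the two partners. And for the bonds, the bond orders are of Wiberg's kind, in the IAO basis.

Take the atoms that the new bonds join. How far apart do C1 and C9 stand at the start of the stretch, and N5 and C6? In the calculation, 3% of the way along the stretch of the path in which the bonds change, the electronic energy at B3LYP-D3(BJ)/def2-SVP in the gas phase lies 5.6 kcal/mol above the complex of the two partners; C1-C9 measures 2.59 Å (bond order 0.07), N5-C6 measures 2.82 Å (0.04).

Now the top of the climb: how high is the barrier? The calculation gives a barrier of 9.3 kcal/mol in electronic energy above the complex of the two partners at B3LYP-D3(BJ)/def2-SVP in the gas phase. Right beside it stands a barrier of 11.7 kcal/mol in electronic energy above the complex of the two partners at ωB97M-V/def2-TZVP//B3LYP-D3(BJ)/def2-SVP in the gas phase.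

A height alone locates nothing on the path. Where does the transition state lie? The transition state lies at 32% of the stretch of the path in which the bonds change. And how far have the two forming bonds changed at that place? At the transition state the two forming bonds stand, on average, at 24% of their change in bond order; under 40% counts as early and over 60% as late, so it is early; the per cent of the stretch measures something else, the place on the way.

Now the two bonds one at a time. Do C1-C9 and N5-C6 change together or one after the other? Along the path C1-C9 changes before N5-C6. And where on the stretch does each reach the midpoint of its change? C1-C9 has made half of its change by 43% of the stretch of the path in which the bonds change, and N5-C6 has made half of its change by 62% of that stretch.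

One more look at the same atoms: what do C1-C9 and N5-C6 measure further on? On the computed path, 51% of the way along the stretch of the path in which the bonds change, the electronic energy at B3LYP-D3(BJ)/def2-SVP in the gas phase lies 3.9 kcal/mol above the complex of the two partners; C1-C9 measures 1.94 Å (bond order 0.62), N5-C6 measures 2.29 Å (0.39).

From the point at 51% of that stretch the energy has 62.9 kcal/mol yet to fall to the minimum at the product end of the path. The step as drawn has a reaction energy that comes to -59.0 kcal/mol in electronic energy between the minima at the two ends of the path at B3LYP-D3(BJ)/def2-SVP in the gas phase.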